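How far can the median barrier of a class stand in for the barrier of a single reaction that belongs to it? The case taken up in this discussion is a hydrogen shift within one small heterocycle, and it is best approached from the drawings.

The reactant `c1c[cH:7][n:1][nH]1` is a ring of five atoms, three carbons and two adjacent nitrogens. One nitrogen carries a hydrogen. The other, N1, carries none and is bonded to the carbon C7, which holds H7. In the product `c1[cH+][nH][nH:1][c-:7]1` both nitrogens carry a hydrogen, C7 is drawn with a negative formal charge, and a ring carbon next to the other nitrogen is drawn with a positive one. Two bonds change: N1-H7 forms and C7-H7 breaks. H7 passes between two atoms that are themselves bonded, so the reacting atoms N1, H7 and C7 form a ring of three atoms at the transition state.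

With which other reactions is this one grouped, and on what ground? The class is defined by the bonds that form and break (N1-H7 forms, and C7-H7 breaks), by one reactant molecule and by the data set of Grambow, Pattanaik and Green, computed anew at B3LYP-D3(BJ)/def2-SVP; nothing else is shared by rule. The numbers of the class are counted over 52 of the reactions of this class from the data set of Grambow, Pattanaik and Green that we have computed anew, drawn by lot, each with a path of our own that joins its two ends.

Before a median is used for one case, it is fair to ask how close such a procedure comes within the group itself. To fix the convention for what comes next, the level is ωB97M-V/def2-TZVP//B3LYP-D3(BJ)/def2-SVP in the gas phase and the energies are given in electronic energy, unless something else is named; a barrier is counted from the minimum at the reactant end of the path. The test over the counted reactions yields a mean absolute error of 6.9 kcal/mol for the card's own estimate of the barrier in electronic energy (the median of the other members), each member left out in turn.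

What, then, does the group offer as its anchor? The calculations give a median barrier of the class of 69.9 kcal/mol in electronic energy above the minimum at the reactant end of the path. The upper part of the distribution is marked by a 90th-percentile barrier of the class of 83.9 kcal/mol, and the energy change is described by a median reaction energy of the class of 50.1 kcal/mol in electronic energy.

How does this transfer to the hydrogen shift drawn above? For the barrier, the class card's estimate of 69.8 kcal/mol for the barrier in electronic energy above the minimum at the reactant end of the path at ωB97M-V/def2-TZVP//B3LYP-D3(BJ)/def2-SVP in the gas phase, made without this reaction, came out 10.6 kcal/mol too low.

The reaction's own path was then followed from one minimum to the other. Its saddle point corresponds to a barrier of 80.4 kcal/mol in electronic energy above the minimum at the reactant end of the path at ωB97M-V/def2-TZVP//B3LYP-D3(BJ)/def2-SVP in the gas phase. Across the whole path the calculation finds a reaction energy of 49.3 kcal/mol in electronic energy between the minima at the two ends of the path at ωB97M-V/def2-TZVP//B3LYP-D3(BJ)/def2-SVP in the gas phase. As for where the saddle point lies along that path, the transition state is central.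

There remains the geometry of the ring of three atoms, where the same question can be put to distances. For the forming bond the group shows a median N1-H7 length of 1.18 Å at the transition states of the class and a 90th-percentile N1-H7 length of 1.27 Å. For the breaking bond it shows a 10th-percentile C7-H7 length of 1.35 Å. Carried over to this reaction, the class card's estimate of 1.18 Å for N1-H7 at the transition state, made without this reaction, came out 0.01 Å too short. Likewise, the class card's estimate of 1.39 Å for C7-H7 at the transition state, made without this reaction, came out 0.02 Å too long. The optimised saddle point itself has lengths of 1.19 Å for N1-H7 and 1.37 Å for C7-H7 at the transition state.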